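What does this step do, `C1=[CH:7][C:3](C[CH:2]=[O:8])([OH:6])C1>>C1=[CH:7][CH:2]([OH:8])C[C:3](=[O:6])C1`, how high is its barrier, and what margin do I keep on a further step of its kind?

This step is classed by the bonds that change in it: a carbon-carbon bond forms, a hydrogen-oxygen bond forms, a carbon-carbon bond breaks, a hydrogen-oxygen bond breaks, a carbon-oxygen single bond becomes a double bond and a carbon-oxygen double bond becomes a single bond; the other members are steps that start from one molecule, taken from two public data sets and computed anew, that share this pattern. Membership goes by the changing bonds and by which of them share an atom, not by what else the molecule bears; the largest member has 10 non-hydrogen atoms.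

Let us take it slowly, starting with the groups on the reacting atoms as drawn. The reactant is a four-membered carbon ring with one carbon-carbon double bond. C3, a ring carbon, bears a hydroxyl group, made up of O6 and H6, and a side chain of one methylene carbon that ends in an aldehyde group. C2 is the aldehyde carbon, with O8 as its oxygen and one hydrogen of its own. Next to C3 in the ring stands C7, one of the two double-bonded carbons, bearing one hydrogen.

Now the changes. C3-C7 breaks, and the four-membered ring opens there. C2-C7 forms, a new bond between the ring carbon and the aldehyde carbon. O6-H6 breaks and O8-H6 forms. C3-O6 rises to a double bond, and C2-O8 drops to a single bond. At the saddle point C2, C7, C3, O6, H6 and O8 form a ring of six atoms. What is new in the product is a six-membered carbon ring in which C3 is a ketone carbon and C2 bears the hydroxyl group.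

In this class one molecule passes through the saddle point; its barriers here are measured from the minimum at the reactant end of the path, at B3LYP-D3(BJ)/def2-SVP, gas phase, on that level's own geometries and harmonic frequencies. Zero-point energy is what a molecule's vibrations keep at absolute zero; a barrier takes in its change from starting point to saddle point. This step's barrier: 46.5 kcal/mol in electronic energy, 44.8 kcal/mol with zero-point energy; the correction is -1.7 kcal/mol. Over 162 counted steps of the class: a median correction of -3.3 kcal/mol, -4.6 kcal/mol to -2.2 kcal/mol for four in five; this step's correction lies over that range. With 3.3 kcal/mol taken off, the electronic barrier met the barrier with zero-point energy within 1.3 kcal/mol in at least four of five counted steps; the same serves for a further step of the class. 46.5 kcal/mol less 3.3 kcal/mol leaves 43.2 kcal/mol; computed: 44.8 kcal/mol; the gap, 1.6 kcal/mol, lies outside the margin.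

How often such an estimate holds was counted on some computed cases of the class; for further cases it may hold less often.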